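`CO[C:4]1=[C:3](OC(C)=O)[CH2:1][N:9]=[N:2][CH2:7]1`

Which bonds change in this ring when its nitrogen leaves, and what is left behind?

A methoxy group sits on C4 and an acetoxy group on C3, and next to these two carbons stand the methylene carbons C7 and C1, in the reaction as drawn: `CO[C:4]1=[C:3](OC(C)=O)[CH2:1][N:9]=[N:2][CH2:7]1>>CO[C:4]([C:3](OC(C)=O)=[CH2:1])=[CH2:7].[N:9]#[N:2]`.

The step drawn here, read from left to right, is a retro-Diels-Alder loss of dinitrogen from a 3,6-dihydropyridazine to a diene.

Let us go round the reactant slowly. Its ring holds six atoms, in the order C1, C3, C4, C7, N2, N9. C3 and C4 share the carbon-carbon double bond of the ring, and N2 and N9 share its nitrogen-nitrogen double bond. Between these two double bonds stand the methylene carbons: C1 links C3 to N9, and C7 links C4 to N2. Each of them carries two hydrogens and no other group. The oxygen of the methoxy group is bonded directly to C4. The acetoxy group is attached to C3 through its single-bonded oxygen, and the carbonyl carbon stands on that oxygen. Neither nitrogen bears a hydrogen or a substituent, and each is bonded to one ring carbon and to the other nitrogen.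

Now the changes. Two bonds break, C1-N9 and C7-N2, and each joins a methylene carbon to a nitrogen. With them gone, the ring is open. N2-N9 rises to a triple bond, and this pair of atoms leaves as dinitrogen, `N#N`. C1-C3 rises to a double bond, C4-C7 rises to a double bond, and C3-C4 drops to a single bond. The other product is the open-chain diene `[CH2:7]=[C:4](OC)[C:3](=[CH2:1])OC(C)=O`, in which C1 and C7 are methylene ends, C3 bears the acetoxy group and C4 bears the methoxy group.

Both barriers count from the reactant at its lowest located minimum, at B3LYP-D3(BJ)/def2-SVP, with geometries and harmonic frequencies of that level, as an ideal gas at 298.15 K and 1 atm; in this class one molecule passes through the saddle point.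

From electronic to Gibbs free energy a barrier adds three changes: zero-point energy, thermal enthalpy, and entropy times minus the temperature.

In electronic energy 11.2 kcal/mol, in free energy 9.9 kcal/mol: this reaction's correction comes to -1.3 kcal/mol.

Over 337 counted reactions of the class: a median of -1.9 kcal/mol, -2.3 kcal/mol to -1.3 kcal/mol for four in five; here it lies at the upper end of that range.

Taking 1.9 kcal/mol off the electronic barrier of each of these reactions gave the one in free energy to within 0.6 kcal/mol in at least four cases in five: the margin to keep.

What the median correction gives here, 9.3 kcal/mol, misses the computed 9.9 kcal/mol by 0.6 kcal/mol: inside the margin.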